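`O=[C:5]([CH:8]=[N+:2]=[N-:4])[CH2:7]COC(F)(F)F`

How high is the barrier of this step, and what does "the barrier" mean when several numbers can be quoted for it?

Start with the drawing. C5 is a carbonyl carbon with two neighbours besides its oxygen. On one side stands C8, which carries one hydrogen and the diazo group. On the other stands the methylene carbon C7, which leads through a second methylene to an oxygen bearing a trifluoromethyl group. The reaction as drawn is `O=[C:5]([CH:8]=[N+:2]=[N-:4])[CH2:7]COC(F)(F)F>>[N:4]#[N:2].O=[C:5]=[CH:8][CH2:7]COC(F)(F)F`. C8-N2 breaks, C7-C5 breaks and C7-C8 forms, so C7 moves from C5 to C8. N2 and N4 leave as dinitrogen, with N2-N4 rising to a triple bond, and C5-C8 rises to a double bond in the ketene.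

As drawn, from left to right, this step is a Wolff rearrangement.

Now look at this the way a forecaster did, with the structures alone. The forecaster reasoned that spreading the diazo carbon's charge into the carbonyl would stabilise the reactant. The forecaster expected the barrier to pay for giving up this conjugation as dinitrogen leaves. The forecaster judged that the trifluoromethyl end would act as a mild withdrawer and slightly slow the shift of C7. The forecaster reasoned that a closed-shell ketene would lie far below any ketocarbene, so the step should be strongly exothermic.

Now for the height of the climb. Throughout, the level is ωB97M-V/def2-TZVP//B3LYP-D3(BJ)/def2-SVP in the gas phase and the energies are given in electronic energy, unless something else is named; a barrier is counted from the reactant at its lowest located minimum. We start from the bare electronic energy, where the calculation arrives at a barrier in electronic energy above the reactant at its lowest located minimum at ωB97M-V/def2-TZVP//B3LYP-D3(BJ)/def2-SVP in the gas phase that comes to 34.7 kcal/mol.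

The blind forecast of 29.0 kcal/mol for the barrier in electronic energy above the reactant at its lowest located minimum at ωB97M-V/def2-TZVP//B3LYP-D3(BJ)/def2-SVP in the gas phase lies 5.7 kcal/mol under the calculated value.

Next comes the zero-point term, with a barrier in electronic energy with zero-point energy above the reactant at its lowest located minimum at ωB97M-V/def2-TZVP//B3LYP-D3(BJ)/def2-SVP in the gas phase that comes to 31.1 kcal/mol. Thermal terms then bring a barrier in enthalpy above the reactant at its lowest located minimum at ωB97M-V/def2-TZVP//B3LYP-D3(BJ)/def2-SVP in the gas phase that comes to 31.8 kcal/mol.

The free energy of activation is the difference in free energy between the saddle point and the reactant, at a stated temperature and standard state.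

Here we have a barrier in free energy (harmonic, 1 atm) above the reactant at its lowest located minimum at ωB97M-V/def2-TZVP//B3LYP-D3(BJ)/def2-SVP in the gas phase that comes to 30.1 kcal/mol. Treating the low modes after Grimme gives a barrier in free energy (low modes after Grimme, 1 atm) above the reactant at its lowest located minimum at ωB97M-V/def2-TZVP//B3LYP-D3(BJ)/def2-SVP in the gas phase that comes to 30.4 kcal/mol. A change of standard state brings a barrier in free energy (harmonic, 1 M) above the reactant at its lowest located minimum at ωB97M-V/def2-TZVP//B3LYP-D3(BJ)/def2-SVP in the gas phase that comes to 30.1 kcal/mol. With both changes in place, the calculation has a barrier in free energy (low modes after Grimme, 1 M) above the reactant at its lowest located minimum at ωB97M-V/def2-TZVP//B3LYP-D3(BJ)/def2-SVP in the gas phase that comes to 30.4 kcal/mol.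

Where does the step lead? The path closes with a reaction energy in electronic energy between the minima at the two ends of the path at ωB97M-V/def2-TZVP//B3LYP-D3(BJ)/def2-SVP in the gas phase that comes to -33.6 kcal/mol. Beside it stands a reaction energy in electronic energy between the minima at the two ends of the path at B3LYP-D3(BJ)/def2-SVP in the gas phase that comes to -23.4 kcal/mol. The separate molecules show a reaction energy in electronic energy between the separate, relaxed molecules of the two sides at ωB97M-V/def2-TZVP//B3LYP-D3(BJ)/def2-SVP in the gas phase that comes to -33.5 kcal/mol.

The blind forecast of -31.0 kcal/mol for the reaction energy in electronic energy between the separate, relaxed molecules of the two sides at ωB97M-V/def2-TZVP//B3LYP-D3(BJ)/def2-SVP in the gas phase lies 2.5 kcal/mol over the calculated value.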